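The bonds at stake stand in the reaction `CC(C)(C)/[CH:8]=[CH:2]/[CH2:3][B:6](Cl)Cl>>CC(C)(C)[C@@H:8]([CH:2]=[CH2:3])[B:6](Cl)Cl`: B6-C8 forms and B6-C3 breaks, and the boron atom B6 passes from one end of a three-carbon chain to the other. The reactant is an open-chain organoborane with no formal charge on any atom. Its boron atom B6 carries two chlorine atoms and a single carbon neighbour, the methylene carbon C3. C3 is joined to C2, the middle carbon of the chain, which bears one hydrogen and is linked by a double bond to C8. At the far end, C8 bears one hydrogen and a tert-butyl group, and that group and C3 are drawn trans across the double bond. Within this one step, C3-C2 rises to a double bond and C2-C8 drops to a single bond. In the product, C3 is a terminal methylene carbon, and C8 is a stereocentre that bears the boron atom, a vinyl group, the tert-butyl group and one hydrogen.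

For this reaction's class there is a card (the numbers of one class's reactions, counted together), made from 32 reactions that we computed ourselves; as drawn, each is a 1,3-borotropic shift of an allylboron compound; all of them start from an allyldichloroborane with an (E) group on the far end carbon of the allyl part. Measured from the minimum at the reactant end of the path, every barrier here is an electronic energy at ωB97M-V/def2-TZVP//B3LYP-D3(BJ)/def2-SVP in the gas phase. The card's barriers: median 22.5 kcal/mol; eight in ten from 21.0 kcal/mol to 25.6 kcal/mol. As an estimate for a member left out, the median of the others has a mean absolute error of 1.3 kcal/mol; for 84% of the members it lies within two kcal/mol. The card's estimate for this reaction, made without it, comes to 22.5 kcal/mol. This reaction's barrier from the calculation itself is 21.5 kcal/mol. Of the card's barriers eight in ten fill a range, and this one lies inside it. Estimate and calculation lie 1.0 kcal/mol apart, the estimate too high; on the mean the card errs by 1.3 kcal/mol, so this miss is the smaller. At the saddle point, for B6-C8 the card's middle eight tenths run from 1.73 Å to 1.77 Å, the card's estimate is 1.76 Å, the calculated length 1.73 Å; for B6-C3 the card's middle eight tenths run from 1.85 Å to 1.92 Å, the card's estimate is 1.89 Å, the calculated length 1.89 Å.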